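In the sulfine `C/[C:1](=[S+:4]\[O-:5])c1ccc(Cl)cc1`, C1 carries a methyl group and a para-chlorophenyl ring and is doubly bonded to S4; S4 bears the formal positive charge, and O5, bonded to it, the formal negative one. In the alkyne `C[C:6]#[C:3]Br`, C3 carries a bromine atom and C6 a methyl group, and a triple bond joins the two. The reaction as drawn is `C/[C:1](c1ccc(Cl)cc1)=[S+:4]\[O-:5].C[C:6]#[C:3]Br>>C[C@@:1]1(c2ccc(Cl)cc2)[S:4][O:5][C:3](Br)=[C:6]1C`. Two bonds form, C1-C6 and O5-C3. C1-S4 drops to a single bond, and C6-C3 is a double bond on the product side. The product holds a ring of five atoms, C1, S4, O5, C3 and C6, with the bromine atom on C3 and both methyl groups and the aryl ring in place.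

The step drawn here, read from left to right, is a 1,3-dipolar cycloaddition of a sulfine (a thiocarbonyl oxide) to an alkyne.

How high is the saddle point of this step? In which kind of energy is that height quoted, and from which starting point is it counted? Several correct numbers belong to one and the same saddle point.

The level is ωB97M-V/def2-TZVP//B3LYP-D3(BJ)/def2-SVP in the gas phase and the energies are given in electronic energy, unless something else is named; a barrier is counted from the separated molecules. The starting figure for this step is a barrier of 23.3 kcal/mol in electronic energy above the separated molecules at ωB97M-V/def2-TZVP//B3LYP-D3(BJ)/def2-SVP in the gas phase. Zero-point energy enters next, and the step stands at a barrier of 24.4 kcal/mol in electronic energy with zero-point energy above the separated molecules at ωB97M-V/def2-TZVP//B3LYP-D3(BJ)/def2-SVP in the gas phase. The enthalpy count comes to a barrier of 23.8 kcal/mol in enthalpy above the separated molecules at ωB97M-V/def2-TZVP//B3LYP-D3(BJ)/def2-SVP in the gas phase.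

The free energy of activation is the difference in free energy between the saddle point and the chosen starting point, the quantity that enters the rate constant of transition-state theory. Counted that way, the step has a barrier of 36.9 kcal/mol in free energy (harmonic, 1 atm) above the separated molecules at ωB97M-V/def2-TZVP//B3LYP-D3(BJ)/def2-SVP in the gas phase. The low modes are a choice of their own, and their other treatment gives a barrier of 37.6 kcal/mol in free energy (low modes after Grimme, 1 atm) above the separated molecules at ωB97M-V/def2-TZVP//B3LYP-D3(BJ)/def2-SVP in the gas phase. The standard state is a choice as well, and the two treatments then give a barrier of 35.1 kcal/mol in free energy (harmonic, 1 M) above the separated molecules at ωB97M-V/def2-TZVP//B3LYP-D3(BJ)/def2-SVP in the gas phase and a barrier of 35.7 kcal/mol in free energy (low modes after Grimme, 1 M) above the separated molecules at ωB97M-V/def2-TZVP//B3LYP-D3(BJ)/def2-SVP in the gas phase.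

So far every count has started from the separated molecules. The two partners also form a complex, and that complex is a second zero. Counted from it, the step has a barrier of 29.8 kcal/mol in electronic energy above the complex of the two partners at ωB97M-V/def2-TZVP//B3LYP-D3(BJ)/def2-SVP in the gas phase. The enthalpy count from the same zero comes to a barrier of 29.0 kcal/mol in enthalpy above the complex of the two partners at ωB97M-V/def2-TZVP//B3LYP-D3(BJ)/def2-SVP in the gas phase. In free energy, the same zero carries a barrier of 33.1 kcal/mol in free energy (harmonic, 1 atm) above the complex of the two partners at ωB97M-V/def2-TZVP//B3LYP-D3(BJ)/def2-SVP in the gas phase. How far apart do the two zeros lie? Counted from the complex of the two partners the barrier in electronic energy at B3LYP-D3(BJ)/def2-SVP in the gas phase is 8.1 kcal/mol higher than counted from the separated molecules. Keep basis-set superposition in mind: with a double-zeta basis, partners that sit close use each other's basis functions, so the complex and the saddle point both come out a few kcal/mol too low relative to the separated molecules.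

The path ends with a reaction energy in electronic energy between the minima at the two ends of the path at B3LYP-D3(BJ)/def2-SVP in the gas phase that comes to -50.3 kcal/mol. The step also has a reaction energy in electronic energy between the minima at the two ends of the path at ωB97M-V/def2-TZVP//B3LYP-D3(BJ)/def2-SVP in the gas phase that comes to -44.3 kcal/mol.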